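`C1CC1[N+:5](=[CH2:8])[O-:6].C[C:9](C=O)=[CH2:2]`

The ring in which the bonds change holds five atoms: C8, N5 and O6 of the nitrone `C=[N+]([O-])C1CC1`, and C9 and C2 of the alkene `C=C(C)C=O`. The reaction as drawn is `C1CC1[N+:5](=[CH2:8])[O-:6].C[C:9](C=O)=[CH2:2]>>C[C@@:9]1(C=O)[CH2:8][N:5](C2CC2)[O:6][CH2:2]1`. The step drawn here, read from left to right, is a 1,3-dipolar cycloaddition of a nitrone to an alkene. Two bonds form. C8-C9 joins the methylene end of the nitrone to the alkene carbon that bears the methyl and the formyl group, and O6-C2 closes the ring at the alkene's methylene end. C8-N5 drops to a single bond and C9-C2 drops to a single bond. The formal charges on N5 and O6 are gone in the product, where the cyclopropyl group stays on N5. The transition state of this path is endo, with the formyl group s-trans to the reacting C9-C2 double bond.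

One saddle point stands between the two ends of the path, yet its barrier can be quoted as several numbers. Which kind of energy does a given number belong to? From which zero is it counted? How far apart do these numbers lie?

The level is ωB97M-V/def2-TZVP//B3LYP-D3(BJ)/def2-SVP in the gas phase, the energies are given in electronic energy and a barrier is counted from the separated molecules, unless something else is named. For the saddle point of this step the calculation finds a barrier of 10.8 kcal/mol in electronic energy above the separated molecules at ωB97M-V/def2-TZVP//B3LYP-D3(BJ)/def2-SVP in the gas phase. The vibrational terms come next. Zero-point energy brings a barrier of 12.5 kcal/mol in electronic energy with zero-point energy above the separated molecules at ωB97M-V/def2-TZVP//B3LYP-D3(BJ)/def2-SVP in the gas phase. The enthalpy of activation is the difference in enthalpy between the transition state and the point from which the count starts. The computed step has a barrier of 11.8 kcal/mol in enthalpy above the separated molecules at ωB97M-V/def2-TZVP//B3LYP-D3(BJ)/def2-SVP in the gas phase. Free energy is the next kind, and in its harmonic form the saddle point has a barrier of 25.4 kcal/mol in free energy (harmonic, 1 atm) above the separated molecules at ωB97M-V/def2-TZVP//B3LYP-D3(BJ)/def2-SVP in the gas phase. The treatment of low modes after Grimme yields a barrier of 25.9 kcal/mol in free energy (low modes after Grimme, 1 atm) above the separated molecules at ωB97M-V/def2-TZVP//B3LYP-D3(BJ)/def2-SVP in the gas phase. The standard state is the remaining choice in this series. On a concentration scale, the harmonic treatment yields a barrier of 23.5 kcal/mol in free energy (harmonic, 1 M) above the separated molecules at ωB97M-V/def2-TZVP//B3LYP-D3(BJ)/def2-SVP in the gas phase. On that same scale, the treatment of low modes after Grimme yields a barrier of 24.0 kcal/mol in free energy (low modes after Grimme, 1 M) above the separated molecules at ωB97M-V/def2-TZVP//B3LYP-D3(BJ)/def2-SVP in the gas phase.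

From where is the barrier counted? Every number so far starts from the separated molecules. The two partners also form a complex, the minimum at the reactant end of the path, and that minimum is a starting point of its own. Starting from the complex, the saddle point has a barrier of 16.2 kcal/mol in electronic energy above the complex of the two partners at ωB97M-V/def2-TZVP//B3LYP-D3(BJ)/def2-SVP in the gas phase. The harmonic free energy on the concentration scale, from that same complex, comes out as a barrier of 20.3 kcal/mol in free energy (harmonic, 1 M) above the complex of the two partners at ωB97M-V/def2-TZVP//B3LYP-D3(BJ)/def2-SVP in the gas phase. How far apart do the two zeros lie? Counted from the complex of the two partners the barrier in electronic energy at B3LYP-D3(BJ)/def2-SVP in the gas phase is 6.9 kcal/mol higher than counted from the separated molecules. The depth of the complex is no sharp number here: in a double-zeta basis close partners borrow each other's basis functions, and that lowers both the complex and the transition state by a few kcal/mol against the separated molecules.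

Where does the step lead? The step has a reaction energy that comes to -13.6 kcal/mol in electronic energy between the minima at the two ends of the path at B3LYP-D3(BJ)/def2-SVP in the gas phase. The step shows a reaction energy that comes to -19.5 kcal/mol in electronic energy between the minima at the two ends of the path at ωB97M-V/def2-TZVP//B3LYP-D3(BJ)/def2-SVP in the gas phase.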